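On the pyrone `O=c1o[cH:3][cH:7][cH:6][c:9]1C(F)(F)F` the reacting carbon C9 carries a trifluoromethyl group and has the lactone carbonyl carbon right next to it, while the other reacting carbon, C3, carries one hydrogen and is bonded straight to the ring oxygen. On the alkyne `CS[C:5]#[CH:1]` the reacting carbon C5 carries a methylthio group, and C1, the other end of the triple bond, carries one hydrogen. Written out, the whole change is `O=c1o[cH:3][cH:7][cH:6][c:9]1C(F)(F)F.CS[C:5]#[CH:1]>>CS[C:5]1=[CH:1][C@H:3]2OC(=O)[C@:9]1(C(F)(F)F)[CH:6]=[CH:7]2`. As drawn, from left to right, this step is a Diels-Alder reaction of a 2-pyrone with an alkyne.

Going round the pyrone from the ring oxygen, the atoms are C3, C7, C6, C9 and the carbonyl carbon, which is bonded back to that oxygen, so the ring has six members. C3 and C9 are the two ends of the four-carbon stretch, with C7 and C6 between them, and these two ends are the atoms that the alkyne bridges. Two bonds form. C9-C5 forms between the carbon with the trifluoromethyl group and the carbon with the methylthio group. C3-C1 forms between the carbon on the ring oxygen and the alkyne carbon with the hydrogen. The other changes are changes of bond order. C6-C7 rises to a double bond. C9-C6 and C7-C3 drop to single bonds. C5-C1 goes from a triple bond to a double bond.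

In the product `CS[C:5]1=[CH:1][C@H:3]2OC(=O)[C@:9]1(C(F)(F)F)[CH:6]=[CH:7]2`, C3 and C9 are bridgeheads joined by three bridges of two atoms each: the ring oxygen with the carbonyl carbon, C7 with C6, and C1 with C5. The ring oxygen and the carbonyl group stay in the molecule as one of these bridges. C9 ends with four single bonds, to the trifluoromethyl carbon, the carbonyl carbon, C6 and C5. C3 also ends with four single bonds, to its hydrogen, the ring oxygen, C7 and C1. The methylthio group on C5 and the trifluoromethyl group on C9 now stand on neighbouring carbons, and the hydrogen on C1 stands on the carbon next to C3.

Counted from the complex of the two partners, the energies are electronic, at B3LYP-D3(BJ)/def2-SVP in the gas phase; how far a bond has come is measured by the share made of its change in Wiberg bond order from end to end of the path. 24.2 kcal/mol up to the saddle point, -26.5 kcal/mol from end to end of the path. The saddle point in numbers: C9-C5 3.01 Å (bond order 0.12) and C3-C1 1.88 Å (bond order 0.54). At the saddle point the two forming bonds have come 34% of their way on the mean; its class, 157 steps computed alike, has a median of 33%, with eight of ten from 31% to 35%: this step lies at the upper edge of that span, within a point of its end. Halved at the median of their reaction energies, -31.9 kcal/mol, these steps show a median of 32% at the saddle points of the more downhill half and of 34% in the other half: in this class the bonds have come less far at the saddle points of the more downhill steps; this step is of the less downhill half. Three classes computed alike, in the order of their median reaction energies, each with that median and with the median of how far the bonds have come at its saddle points: a hydroboration of an alkyne by a free monomeric borane, boron and hydrogen adding to one side over four centres, 52 steps: -48.6 kcal/mol, 28%; this step's class, 157 steps: -31.9 kcal/mol, 33%; a loss of dihydrogen from a five-membered ring (a 1,4-elimination across the ring), 160 steps: +9.0 kcal/mol, 46%. On a next step of this step's class allow for 2 points to either side of the class's median: eight of ten or more of its steps lie within that; less far the more downhill that next step is.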